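`Clc1ccccc1[N:4]=[N+:1]=[N-:5].C1C[CH:6]=[CH:3]O1`

One position varies in this reaction: the group on N4. Four groups are tried there: 2-chlorophenyl, 4-cyanophenyl, pentafluorophenyl and 3-chlorophenyl. The four azides as drawn are `[N-]=[N+]=Nc1ccccc1Cl`, `N#Cc1ccc(N=[N+]=[N-])cc1`, `[N-]=[N+]=Nc1c(F)c(F)c(F)c(F)c1F` and `[N-]=[N+]=Nc1cccc(Cl)c1`. Their partner is the same in every case, a ring with one oxygen and one carbon-carbon double bond, `C1=COCC1`.

What do all four members share? The 2-chlorophenyl member, drawn with its labels, stands for the rest: `Clc1ccccc1[N:4]=[N+:1]=[N-:5].C1C[CH:6]=[CH:3]O1>>Clc1ccccc1[N:4]1[N:1]=[N:5][C@@H:6]2CCO[C@H:3]12`. Two bonds form, N4-C3 and N5-C6, and the reacting atoms make up a ring of five atoms at the transition state. N4-N1 drops to a single bond, and C3-C6 drops to a single bond as well. The new ring holds N4, N1, N5, C6 and C3, and it shares C3 and C6 with the oxygen ring. C3 carries the ring oxygen and C6 carries a ring methylene, so N4 ends up on the carbon bonded to oxygen.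

Where does the difference between the members sit? Every group is joined to N4 through a phenyl carbon, so the variation lies just outside the reacting atoms. The 2-chlorophenyl and 3-chlorophenyl groups form a pair, each with one chlorine, ortho in the first and meta in the second. The 4-cyanophenyl group has one cyano group, para to N4. The pentafluorophenyl group stands apart as drawn, with fluorine on all five ring carbons that are free of N4. Ortho positions bearing a halogen therefore occur in two members, the 2-chlorophenyl and the pentafluorophenyl.

How high is the barrier in each member? Unless something else is named, an energy here is an electronic energy at ωB97M-V/def2-TZVP on geometries from B3LYP-D3(BJ)/def2-SVP in the gas phase and a barrier is counted from the separated molecules. In the calculation, the lowest barrier in electronic energy above the separated molecules at ωB97M-V/def2-TZVP//B3LYP-D3(BJ)/def2-SVP in the gas phase in the series is 13.0 kcal/mol, for the pentafluorophenyl member. Next to this stands a barrier for the 3-chlorophenyl member of 15.9 kcal/mol in electronic energy above the separated molecules at ωB97M-V/def2-TZVP//B3LYP-D3(BJ)/def2-SVP in the gas phase. For the remaining pair, the barrier in electronic energy above the separated molecules at ωB97M-V/def2-TZVP//B3LYP-D3(BJ)/def2-SVP in the gas phase for the 2-chlorophenyl member, 14.7 kcal/mol, and that for the 4-cyanophenyl member, 14.9 kcal/mol, are about the same. Over all four members the calculation has a range of 2.9 kcal/mol between the lowest and the highest value of the barrier in electronic energy above the separated molecules at ωB97M-V/def2-TZVP//B3LYP-D3(BJ)/def2-SVP in the gas phase in the series.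

Does the reaction energy change from member to member along with the barrier? For the step as a whole, in rising order of the reaction energy in electronic energy between the separate, relaxed molecules of the two sides at ωB97M-V/def2-TZVP//B3LYP-D3(BJ)/def2-SVP in the gas phase: the 2-chlorophenyl member, -38.5 kcal/mol, and the 4-cyanophenyl member, -38.3 kcal/mol, and the pentafluorophenyl member, -38.2 kcal/mol, and the 3-chlorophenyl member, -37.6 kcal/mol, about the same.

Now the transition state itself. By bond order is meant the Wiberg bond order in the IAO basis, by charge the IAO charge, at B3LYP-D3(BJ)/def2-SVP. Where on the path does it stand? The transition state is early in all four members.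

Which of the two new bonds has come further? At the transition state of the 2-chlorophenyl member, N4-C3 is less advanced than N5-C6. In numbers, N4-C3 has made 24% of its change in bond order at the transition state of the 2-chlorophenyl member, and N5-C6 has made 40% of its change in bond order. The member with five fluorines can be read in the same way: N4-C3 has made 20% of its change in bond order at the transition state of the pentafluorophenyl member, and N5-C6 has made 38% of its change in bond order. The two remaining members give at the transition state of the 4-cyanophenyl member, N4-C3 is less advanced than N5-C6, and at the transition state of the 3-chlorophenyl member, N5-C6 is further along than N4-C3.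

How long is N4-C3 in these optimised structures? Across the members, in rising order of the length of N4-C3 at the transition state: the 2-chlorophenyl member, 2.28 Å; the 3-chlorophenyl member, 2.35 Å, and the pentafluorophenyl member, 2.36 Å, and the 4-cyanophenyl member, 2.38 Å, about the same.

One atom of the azide remains to be asked about. What charge does N5, the end that bonds to C6, carry in each member? The two chlorine members show a charge of -0.17 e on N5 at the transition state of the 2-chlorophenyl member and a charge of -0.17 e on N5 at the transition state of the 3-chlorophenyl member. The other two show a charge of -0.16 e on N5 at the transition state of the 4-cyanophenyl member and a charge of -0.15 e on N5 at the transition state of the pentafluorophenyl member.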